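Which bonds change in `CO[C:8]([CH-:7][N+:10](C)=[CH2:1])=[C:2](C)[CH3:5]>>CO/[C:8](=[CH:7]/[N:10](C)[CH3:1])[C:2](C)=[CH2:5]`, and how far is the barrier of this step corrected? H5-C1 has to form and H5-C5 has to break. As drawn, from left to right, this step is a [1,6] shift of hydrogen from a methyl group, cis to the dipole on the far carbon of the vinyl group, to the methylene end of a vinyl azomethine ylide, giving an N-methyl-1-aminodiene. The reactant is neutral overall and is drawn with separated formal charges. N10 carries the positive charge, bears a methyl group and is double-bonded to the methylene carbon C1. C7 carries the negative charge, bears one hydrogen and links N10 to C8. C8 bears a methoxy group and is double-bonded to C2. C2 bears two methyl groups, and C5 is the carbon of the one that gives up H5. The chain between the two carbons that exchange H5 runs C5, C2, C8, C7, N10, C1. In the product, C1 is a methyl carbon on N10, and both formal charges are gone. C5-C2 rises to a double bond, with C5 now a methylene end. C8-C7 rises to a double bond. C2-C8 drops to a single bond, and N10-C1 drops to a single bond. The class here is one where one molecule passes through the saddle point; the barriers stand above the reactant at its lowest located minimum, and B3LYP-D3(BJ)/def2-SVP, gas phase, supplied energies, geometries and harmonic frequencies. The zero-point energy is the vibrational energy left at absolute zero; the saddle point's share less the starting point's is added to the electronic barrier. This step's barrier goes from 7.8 kcal/mol in electronic energy to 5.7 kcal/mol with zero-point energy: by -2.1 kcal/mol. Among 127 steps of this class the correction runs from -2.1 kcal/mol to -1.2 kcal/mol in four cases of five, with -1.6 kcal/mol as its median; the step told here lies at the lower end of that range. A margin of 0.5 kcal/mol around the electronic barrier less 1.6 kcal/mol took in at least four in five of these steps: keep it for a further step. What the median correction gives here, 6.2 kcal/mol, misses the computed 5.7 kcal/mol by 0.5 kcal/mol: inside the margin.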